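Start with what you can read off the drawing: `C[C:9]([CH:3]=[CH2:5])=[CH2:8].O=C1CC[CH:2]=[C:4]1Br>>C[C:9]1=[CH:3][CH2:5][C@:4]2(Br)C(=O)CC[C@@H:2]2[CH2:8]1`. As drawn, from left to right, this step is a Diels-Alder reaction. What sits on or next to the reacting atoms? On the left stands the diene, a chain of four carbons, C5, C3, C9 and C8, with a methyl group on the inner carbon C9. Its two ends, C5 and C8, are methylene groups, and the double bonds are C5-C3 and C9-C8. The dienophile is a five-membered ring ketone whose ring double bond joins C4 and C2. C4 bears the bromine and stands next to the carbonyl carbon; C2 bears one hydrogen and stands next to a ring methylene group. Which bonds change? Two bonds form, C5-C4 and C8-C2. C5-C3, C9-C8 and C4-C2 each drop to a single bond, and C3-C9 rises to a double bond. What is new in the product? A six-membered ring now shares C4-C2 with the five-membered ring. C4 bears bromine, C5, C2 and the carbonyl carbon; C2 bears hydrogen, C8, C4 and the ring methylene group. The two barriers told here count from the separated molecules; in this class two molecules meet at the saddle point; all at B3LYP-D3(BJ)/def2-SVP, geometries and harmonic frequencies too, as ideal gases at 298.15 K and 1 atm each. This step's numbers are for its exo transition state, which lies above the endo one. The Gibbs free energy of activation is the electronic barrier plus the changes in zero-point energy and thermal enthalpy, plus the entropy term, which is minus the temperature times the change in entropy. This step has an electronic barrier of 14.6 kcal/mol; in free energy it stands at 29.1 kcal/mol: a correction of +14.5 kcal/mol. Taken alone the entropy term amounts to +13.7 kcal/mol; joining two freely moving molecules into one unit at the saddle point trades translation and rotation for vibration. In the 3,917 steps counted for this class the median correction is +15.0 kcal/mol, four in five from +14.2 kcal/mol to +15.8 kcal/mol; this step's correction lies inside that range. An estimate for a further step of the class: its electronic barrier and 15.0 kcal/mol on top, give or take 0.8 kcal/mol; at least four counted steps in five bear that out. This step's own sum, 29.6 kcal/mol, misses the computed 29.1 kcal/mol by 0.5 kcal/mol: inside the margin. With the geometries unchanged, a better level, ωB97M-V/def2-TZVP, gives this step an electronic barrier of 21.6 kcal/mol.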